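In `CCc1ccc(/[C:7]([N:1]=[N+:3]=[N-:4])=[N:6]\C)cc1>>CCc1ccc(-[c:7]2[n:1][n:3][n:4][n:6]2C)cc1`, which bonds have to be made and broken, and what barrier does the calculation find for that change?

As drawn, from left to right, this step is an azide-tetrazole ring closure.

Let us take the bonds one at a time. N6-N4 forms, and it is the one new connection between atoms. Nothing is cut off the molecule, so no bond breaks outright. C7-N1, a single bond in the reactant, gains double-bond character. N6-C7 and N1-N3, double bonds in the reactant, drop to single bonds when the product is written with localised double bonds. N3-N4 stays a link between the same two nitrogens and ends as a ring bond.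

Now look at what carries those bonds. The central carbon of the reactant is C7. It bears a phenyl ring with an ethyl group para to C7, it bears the azide chain through N1, and it is double-bonded to N6. N6 carries a methyl group. As drawn, that methyl group and the phenyl ring stand on the same side of the N6-C7 double bond, with the azide chain on the other side. Along the chain, N1 is double-bonded to N3. N3 holds the formal positive charge and is double-bonded to N4, the end atom, which holds the formal negative charge. The two atoms that have to meet are N4 and N6.

In the product they close a five-membered ring of C7, N1, N3, N4 and N6, four nitrogens and one carbon, and the formal charges are gone. C7 still bears the phenyl ring, N6 still bears the methyl group, and N1, N3 and N4 carry no substituent.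

Barriers from the reactant at its lowest located minimum, in electronic energy, in the gas phase, on geometries optimised at B3LYP-D3(BJ)/def2-SVP.

+0.7 kcal/mol: by so much this step's barrier moves from B3LYP-D3(BJ)/def2-SVP, 13.0 kcal/mol, to B3LYP-D3(BJ)/def2-TZVP, 13.7 kcal/mol.

Its class, 355 steps computed alike, has a median of -0.1 kcal/mol for that change, with eight of ten from -0.5 kcal/mol to +0.7 kcal/mol: this step lies at the upper edge of that span.

The class's median move, -0.1 kcal/mol, is small: what counts on a next step of this class computed alike is the allowance: the barrier at B3LYP-D3(BJ)/def2-SVP with the median added came within 0.8 kcal/mol of the barrier at B3LYP-D3(BJ)/def2-TZVP in eight of ten or more of these steps.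

Tried on this step: 12.9 kcal/mol expected, 13.7 kcal/mol found at B3LYP-D3(BJ)/def2-TZVP: off by 0.8 kcal/mol, inside the allowance.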